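A: Here is the step as drawn: `c1ccc(O/[CH:1]=[CH:7]/[CH2:5][N:8]=[N+:4]=[N-:2])cc1>>c1ccc(O[C@@H:1]([N:2]=[N+:4]=[N-:8])[CH:7]=[CH2:5])cc1`. C1 carries the oxygen of the phenoxy group and a hydrogen, and it is doubly bonded to C7. C7 is joined on its other side to C5, a methylene carbon, and C5 carries the azide through N8.

B: So the three carbons C1, C7 and C5 form a chain, with the oxygen at one end and the azide at the other. What sits where on the right-hand side of the arrow?

A: The phenoxy group stays on C1. The azide now stands on C1 too, attached through N2, and C5 has become the terminal methylene of a double bond to C7. In the reactant N2 is the outer nitrogen of the azide and N8 the inner one; in the product the two have swapped roles, with N4 in the centre on both sides.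

B: Which bonds does that ask for?

A: N2-C1 forms and N8-C5 breaks. C5-C7 rises to a double bond, and C7-C1 drops to a single bond. The bond from C1 to the oxygen is drawn the same on both sides. As drawn, from left to right, this step is a [3,3]-sigmatropic shift of an allylic azide (Winstein rearrangement).

B: Then there is a new carbon-nitrogen bond at one end of the chain and a lost one at the other. Let us settle the conventions.

A: For what comes, energies are given in electronic energy at B3LYP-D3(BJ)/def2-SVP in the gas phase, unless something else is named, and a barrier is counted from the minimum at the reactant end of the path. As for the bonds, bond orders are Wiberg bond orders in the IAO basis and charges are IAO charges.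

B: Where does the transition state lie?

A: In the calculation, the transition state lies at 51% of the stretch of the path in which the bonds change.

B: How high is the barrier there?

A: The computed path has a barrier of 21.6 kcal/mol in electronic energy above the minimum at the reactant end of the path at B3LYP-D3(BJ)/def2-SVP in the gas phase. Beside it stands a barrier of 24.9 kcal/mol in electronic energy above the minimum at the reactant end of the path at ωB97M-V/def2-TZVP//B3LYP-D3(BJ)/def2-SVP in the gas phase.

B: How far have the bond changes come at the transition state?

A: Judged by how far the bond changes have come at the transition state, 51% on average (under 40% early, over 60% late), the transition state is central; the per cent of the stretch says where it lies on the way, which is another measure.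

B: Show me N2-C1 and N8-C5 at a point of the path.

A: On those two bonds, at 50% of the stretch of the path in which the bonds change the electronic energy at B3LYP-D3(BJ)/def2-SVP in the gas phase is 21.5 kcal/mol above the minimum at the reactant end of the path, with N2-C1 at 2.23 Å (bond order 0.27), N8-C5 at 2.23 Å (0.28).

B: Do the two bonds change together or one after the other?

A: Along the path N8-C5 changes before N2-C1. N8-C5 is half changed at 34% of the stretch of the path in which the bonds change, and N2-C1 is half changed at 69% of that stretch.

B: And N2-C1 and N8-C5 past the transition state?

A: On the same two bonds, at 74% of the stretch of the path in which the bonds change the electronic energy at B3LYP-D3(BJ)/def2-SVP in the gas phase is 18.4 kcal/mol above the minimum at the reactant end of the path, with N2-C1 at 1.92 Å (bond order 0.52), N8-C5 at 2.54 Å (0.11). At 74% of that stretch the path is not yet at its end: the energy there lies 16.3 kcal/mol above the minimum at the product end of the path. The step carries a reaction energy of 2.1 kcal/mol in electronic energy between the minima at the two ends of the path at B3LYP-D3(BJ)/def2-SVP in the gas phase.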